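On seeing the two structures, the forecaster thought of a ring closure in which a four-carbon chain adds across one double bond of a six-membered ring. The reaction as drawn is `[CH2:3]=[CH:1][CH:2]=[CH2:5].O=C1C=CC(=O)[CH:8]=[C:6]1Cl>>O=C1C=CC(=O)[C@H:8]2[CH2:5][CH:2]=[CH:1][CH2:3][C@@:6]12Cl`. In it C3-C6 forms and C5-C8 forms, C3-C1 and C2-C5 each drop to a single bond, C6-C8 drops to a single bond, and C1-C2 rises to a double bond. To fix the names, partner A is `[CH2:3]=[CH:1][CH:2]=[CH2:5]`, which bears C1, C2, C3 and C5, and partner B is `O=C1C=CC(=O)[C:6](Cl)=[CH:8]1`, which bears C6 and C8. C6 carries the chlorine, C8 carries a hydrogen, and each of the two stands next to a carbonyl carbon of the ring.

The forecaster reasoned that the two carbonyl groups pull electron density away from C6 and C8, and that the chlorine on C6 withdraws some more. The plain four-carbon chain should then react readily with such a double bond, so the forecaster expected a barrier below that of an unactivated alkene. For the geometry, the forecaster argued that C8 is the more open and the more electrophilic end of the double bond. It reasoned that C5 would come closest there. The chlorine-bearing C6 was expected to be harder to approach, so that C3-C6 should be the longer of the two contacts at the transition state. On the position of the saddle point, the forecaster reasoned that an energy-releasing reaction with a low barrier should have a transition state on the reactant side, with the new bonds expected to be still remote from their final lengths.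

The geometry of the calculation comes first. The reacting atoms form a ring of six atoms at an endo saddle point, which has a single imaginary frequency of 448i cm-1. At the chlorine-bearing carbon, the optimised structure has a C3-C6 distance of 2.37 Å at the transition state. The forecast of 2.45 Å for C3-C6 was 0.08 Å too long, which counts as a hit. At the hydrogen-bearing carbon, the same structure shows a C5-C8 distance of 2.10 Å. For this second contact, the forecast of 2.15 Å for C5-C8 was 0.05 Å too long, which counts as a hit. For reference, the finished ring shows a C3-C6 distance of 1.52 Å at the product end of the path and a C5-C8 distance of 1.55 Å.

A convention is needed for the electronic description: by bond order is meant the Wiberg bond order in the IAO basis, by charge the IAO charge, at B3LYP-D3(BJ)/def2-SVP. Between the two molecules, partner A has given up 0.19 e of charge at the transition state. The orbital energies belong beside this figure: the gap from the HOMO of partner B to the LUMO of partner A at B3LYP-D3(BJ)/def2-SVP, 6.7 eV, is larger than the gap from the HOMO of partner A to the LUMO of partner B at B3LYP-D3(BJ)/def2-SVP, 2.6 eV.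

Next comes the energy, again with its convention: unless something else is named, an energy here is an electronic energy at ωB97X-D/def2-TZVP on geometries from B3LYP-D3(BJ)/def2-SVP in the gas phase, and a barrier is counted from the separated molecules. Splitting the saddle point into its two deformed molecules, the electronic distortion energy of partner B at B3LYP-D3(BJ)/def2-SVP in the gas phase, 11.8 kcal/mol, is smaller than that of partner A, 21.4 kcal/mol. Against these costs stands an electronic interaction energy of -25.4 kcal/mol between the two distorted partners at the transition state at B3LYP-D3(BJ)/def2-SVP in the gas phase. The height of the saddle point depends on the functional, and on this case the spread is documented: on the geometries optimised at B3LYP-D3(BJ)/def2-SVP, the saddle point's and those of the minima on both sides, the barrier in electronic energy above the separated molecules in the gas phase comes to 7.7 kcal/mol at B3LYP-D3(BJ)/def2-SVP, 20.1 kcal/mol at B3LYP/6-31G(d), 13.5 kcal/mol at M06-2X/def2-TZVP, 14.3 kcal/mol at ωB97M-V/def2-TZVP and 16.0 kcal/mol at ωB97X-D/def2-TZVP. On the height of the saddle point, the blind forecast of 13.5 kcal/mol for the barrier in electronic energy above the separated molecules at ωB97X-D/def2-TZVP//B3LYP-D3(BJ)/def2-SVP in the gas phase was 2.5 kcal/mol too low. The overall change is a -43.6 kcal/mol reaction energy in electronic energy between the separate, relaxed molecules of the two sides at ωB97X-D/def2-TZVP//B3LYP-D3(BJ)/def2-SVP in the gas phase. A continuum description of the surroundings was also tested, and going from the gas phase to the SMD (solvation model based on density) continuum model of acetonitrile at B3LYP-D3(BJ)/def2-SVP, in electronic energy, lowers the barrier, counted from the separated molecules, by 1.1 kcal/mol.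

What remains is how far the bonding has come at the saddle point. In the computed bond orders, C3-C6 has made 28% of its change in bond order at the transition state, and C5-C8 has made 44% of its change in bond order. Over both contacts, the two forming bonds have made 36% of their change in bond order on average. As to where the saddle point lies along the path, the blind forecast that the transition state would be early holds: the transition state is early.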